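Student: When a paper quotes a barrier for this rearrangement, how does that number depend on the level it was obtained at?

Tutor: Begin with the bonds. In `C/[CH:1]=[CH:4]/[CH2:5][CH2:2]/[CH:8]=[CH:6]/c1ccccn1` one new bond, C1-C6, forms, and one old bond, C5-C2, breaks. Around them the double bonds shift: C4-C5 rises to a double bond and C2-C8 rises to a double bond, while C1-C4 drops to a single bond and C8-C6 drops to a single bond. The result is `C[C@@H:1]([CH:4]=[CH2:5])[C@@H:6](c1ccccn1)[CH:8]=[CH2:2]`, in which C1 still carries its methyl group and C6 still carries the pyridyl ring, and the two carbons are now joined to each other. At the saddle point the reacting atoms form a ring of six atoms, in a chair shape.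

The saddle point and the minima on both sides were optimised at B3LYP-D3(BJ)/def2-SVP, and each of the other levels is a single point on those geometries. Two questions are open. What does going from the geometry's own level to each other level do to the barrier? And how high is the barrier at each of them?

An energy needs its convention, and it is this: what follows is electronic energy at B3LYP-D3(BJ)/def2-SVP in the gas phase wherever nothing else is named, with each barrier counted from the reactant at its lowest located minimum.

The shifts are taken one level after another. In electronic energy in the gas phase, the change from B3LYP-D3(BJ)/def2-SVP to PBE0-D3(BJ)/def2-SVP//B3LYP-D3(BJ)/def2-SVP raises the barrier, counted from the reactant at its lowest located minimum, by 2.8 kcal/mol. Next in line, in electronic energy in the gas phase, the change from B3LYP-D3(BJ)/def2-SVP to M06-2X/6-311+G(d,p)//B3LYP-D3(BJ)/def2-SVP raises the barrier, counted from the reactant at its lowest located minimum, by 3.0 kcal/mol. Then come the two range-separated levels. In electronic energy in the gas phase, the change from B3LYP-D3(BJ)/def2-SVP to ωB97X-D/def2-SVP//B3LYP-D3(BJ)/def2-SVP raises the barrier, counted from the reactant at its lowest located minimum, by 7.1 kcal/mol. For the remaining one, in electronic energy in the gas phase, the change from B3LYP-D3(BJ)/def2-SVP to ωB97M-V/def2-TZVP//B3LYP-D3(BJ)/def2-SVP raises the barrier, counted from the reactant at its lowest located minimum, by 5.6 kcal/mol.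

Now the barriers themselves, in the same order. At the geometry's own level the calculation finds a 33.1 kcal/mol barrier in electronic energy above the reactant at its lowest located minimum at B3LYP-D3(BJ)/def2-SVP in the gas phase. The same climb comes out as a 35.9 kcal/mol barrier in electronic energy above the reactant at its lowest located minimum at PBE0-D3(BJ)/def2-SVP//B3LYP-D3(BJ)/def2-SVP in the gas phase. The third entry is a 36.1 kcal/mol barrier in electronic energy above the reactant at its lowest located minimum at M06-2X/6-311+G(d,p)//B3LYP-D3(BJ)/def2-SVP in the gas phase. After that stands a 40.2 kcal/mol barrier in electronic energy above the reactant at its lowest located minimum at ωB97X-D/def2-SVP//B3LYP-D3(BJ)/def2-SVP in the gas phase. The list closes with a 38.7 kcal/mol barrier in electronic energy above the reactant at its lowest located minimum at ωB97M-V/def2-TZVP//B3LYP-D3(BJ)/def2-SVP in the gas phase.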